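Question: for the step `[C@]12(C)C(C)=CCC[C@@H]1[C@@](/C=C/C1COC(C=1)=O)([C@:3]([O:2][C:1](C)=[O:4])([C@H:5]([C@@H]2OC(C)=O)OC(C(C)C)=O)C)C>>O1C(C=C(C1)/C=C/[C@@]1(C)[C:3](C)=[C:5]([C@@H]([C@]2(C)[C@@H]1CCC=C2C)OC(=O)C)OC(=O)C(C)C)=O.[O:2]=[C:1]([OH:4])C`, how high does the barrier lie, and how long are O4-H5 and C3-O2 in the transition state?

The forecaster could see the structures, the bonds that change, the level and the medium, and it could see no number of the calculation. This is a loss of acetic acid from an acetate. In the reactant, C3 bears a methyl group and, through O2, the acetate, in which C1 is the carbonyl carbon and O4 the carbonyl oxygen. C5 is the ring neighbour of C3 and bears H5 and the oxygen of a second ester group. Between the two sides, O4-H5 forms, C3-O2 breaks and C5-H5 breaks. C5-C3 rises to a double bond, O2-C1 rises to a double bond and C1-O4 becomes a single bond.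

The forecaster reasoned that C3-O2 would stretch far beyond the proton transfer. It expected cationic character at C3 and acetate-like charge on the departing unit. The forecaster judged that the alkyl groups on the tertiary centre should help ionisation and bring the barrier somewhat below that of a simple tertiary acetate. It expected the acyloxy group on C5 to destabilise positive charge at C3. It also expected the rigid skeleton to restrict flattening at C3. The forecaster concluded that these effects would roughly cancel, with a net lowering of the barrier. For the geometry, the forecaster reasoned that a tertiary centre would make the carbon-oxygen cleavage late, so that C3-O2 should be long. It expected H5 to sit roughly between C5 and O4 and to lean toward O4 as a strongly basic oxygen.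

Now the energies. Behind both geometries and energies stands a neural network potential named OrbMol v2. The potential was trained to match ωB97M-V/def2-TZVPD. Each electronic energy carries a correction from a small network trained on similar steps at the potential's target DFT level. Values are gas-phase electronic energy, counted from the minimum on the reactant side. Over the whole step the calculation shows a reaction energy of -9.8 kcal/mol between the two end minima, the products staying together as one complex. The step faces an activation barrier of 46.5 kcal/mol. The blind forecast of 38.0 kcal/mol for the barrier turned out 8.5 kcal/mol too low. The barrier belongs to a single starting conformer.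

Next, the structure at the saddle point. GFN2-xTB supplied the bond orders, of Wiberg's kind. Among the bonds of the acetate unit and the ring, the optimised structure shows an O2-C1 bond order of 1.48 at the saddle, a C1-O4 bond order of 1.43 and a C5-C3 bond order of 1.29. For the hydrogen's old bond, the computation finds C5-H5 at 1.09 Å at the path's start and C5-H5 at 1.30 Å in the transition structure. The same bond carries a C5-H5 bond order of 0.47. The hydrogen's new partner shows an O4-H5 bond order of 0.34. Its length appears as O4-H5 at 0.98 Å at the product end of the path and O4-H5 at 1.34 Å at the saddle point. The forecast of 1.28 Å for O4-H5 was 0.06 Å too short. The guess that H5 would lean toward O4 did not hold, as the bond orders show it leaning toward C5.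

The bond at C3 remains. The saddle point carries a C3-O2 bond order of 0.27. Its computed lengths are C3-O2 at 1.45 Å in the path's first minimum and C3-O2 at 2.09 Å in the transition structure. The forecast of 2.30 Å for C3-O2 turned out 0.21 Å too long. The electronic energies hold no zero-point energy, and a hydrogen moves in this step. The drawing leaves out a hydrogen bond from the former H5 to a carbonyl oxygen, present at the end.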